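The question is which bonds change in this step and what barrier the calculation gives for it. In the reaction as drawn, `COC(C[N+:6]([B-:5](F)(F)[CH2:2][CH:9]=[CH2:7])=[CH2:4])OC>>COC(C[N:6]([B:5](F)F)[CH2:4][CH2:7][CH:9]=[CH2:2])OC`, B5 bears two fluorine atoms, the allyl group through its methylene carbon C2, and N6, and it carries a formal negative charge. N6 carries a formal positive charge and bears the dimethoxyethyl group, B5 and the methylene end C4, to which it is double-bonded. As drawn, from left to right, this step is a transfer of the allyl group from boron to the imine carbon within the adduct of an allylborane with an imine, over a ring of six, giving an aminoborane. In the allyl group, C2 is joined to C9, and C9 is double-bonded to the methylene end C7. C7-C4 forms and C2-B5 breaks. C9-C2 rises to a double bond, C7-C9 drops to a single bond, and N6-C4 drops to a single bond. At the saddle point, B5, N6, C4, C7, C9 and C2 form a ring of six atoms in the chair form. In the product, N6 bears a butenyl chain that ends in the methylene C2, and neither B5 nor N6 carries a formal charge. Both barriers are electronic energies in the gas phase, counted from the reactant at its lowest located minimum, on geometries from B3LYP-D3(BJ)/def2-SVP. From B3LYP-D3(BJ)/def2-SVP to B3LYP-D3(BJ)/def2-TZVP this step's barrier goes from 5.6 kcal/mol to 7.1 kcal/mol: by +1.5 kcal/mol. In its class 192 steps are computed alike, median move +1.4 kcal/mol; eight of ten are found in the span from +1.0 kcal/mol to +1.9 kcal/mol: this step lies inside that span. The class's median added to the barrier at B3LYP-D3(BJ)/def2-SVP estimates the barrier at B3LYP-D3(BJ)/def2-TZVP for a next step computed alike, 0.5 kcal/mol being the allowance: of the steps counted, eight of ten or more bear that out. This step's own barriers, 5.6 kcal/mol at B3LYP-D3(BJ)/def2-SVP and 7.1 kcal/mol at B3LYP-D3(BJ)/def2-TZVP, differ by 1.5 kcal/mol; the sum with the median, 7.0 kcal/mol, is 0.1 kcal/mol off, within the allowance. This step belongs to the 192 steps counted.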